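`Clc1ccc([C:3]#[N+:5][S-:2])cc1.c1csc([C:1]#[CH:8])c1`

C3 carries a benzene ring with a chlorine atom para to it. From C3 the chain runs through N5 to S2, which ends it. N5 bears the formal positive charge, S2 the formal negative one, and C3-N5 is drawn as a triple bond. The partner is an alkyne whose triple bond joins C1 and C8. C1 carries a thiophene ring, bonded through the ring carbon next to sulfur; C8 carries one hydrogen.

The reaction as drawn is `Clc1ccc([C:3]#[N+:5][S-:2])cc1.c1csc([C:1]#[CH:8])c1>>Clc1ccc(-[c:3]2[n:5][s:2][cH:8][c:1]2-c2cccs2)cc1`. As drawn, from left to right, this step is a 1,3-dipolar cycloaddition of a nitrile sulfide to an alkyne.

On the right, two bonds have formed, C3-C1 and S2-C8, so a ring closes through C3, N5, S2, C8 and C1. Each of the two new bonds links one atom of the chain to one atom of the triple bond. The drawing also fixes which end meets which: C3, with its chlorine-bearing ring, stands next to C1, with its thiophene ring, and S2 stands next to C8, with its hydrogen. N5 stays bonded to S2. The two triple bonds of the left side, C3-N5 and C1-C8, are ring bonds on the right. The drawn product holds a five-membered ring of three carbons, one nitrogen and one sulfur.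

For what follows, the level is B3LYP-D3(BJ)/def2-SVP in the gas phase and the energies are given in electronic energy, unless something else is named; a barrier is counted from the complex of the two partners. By bond order is meant the Wiberg bond order in the IAO basis, by charge the IAO charge. Along the path, the atoms to watch are C3 with C1 and S2 with C8. 25% into the stretch of the path in which the bonds change, the electronic energy at B3LYP-D3(BJ)/def2-SVP in the gas phase stands at 16.9 kcal/mol above the complex of the two partners; C3-C1 is 2.50 Å long (bond order 0.15), S2-C8 is 2.53 Å long (0.27).

Where does the transition state lie? The transition state comes at 30% of the stretch of the path in which the bonds change. Judged by how far the bond changes have come, the transition state is early. The path has a single stage.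

How high does it stand? The calculation gives a barrier in electronic energy above the complex of the two partners at B3LYP-D3(BJ)/def2-SVP in the gas phase that comes to 17.1 kcal/mol, and beside it stands a barrier in electronic energy above the complex of the two partners at ωB97M-V/def2-TZVP//B3LYP-D3(BJ)/def2-SVP in the gas phase that comes to 18.7 kcal/mol.

How long are C3-C1 and S2-C8 at the transition state? 30% into the stretch of the path in which the bonds change, the electronic energy at B3LYP-D3(BJ)/def2-SVP in the gas phase stands at 17.1 kcal/mol above the complex of the two partners; C3-C1 is 2.43 Å long (bond order 0.20), S2-C8 is 2.49 Å long (0.33).

Then look again at C3-C1 and S2-C8. 99% into that stretch the energy stands at -50.4 kcal/mol; C3-C1 is 1.50 Å long (bond order 1.13), S2-C8 is 1.84 Å long (1.14). At 99% of that stretch the path is not yet at its end: the energy there lies 15.8 kcal/mol above the minimum at the product end of the path. The step as a whole has a reaction energy in electronic energy between the minima at the two ends of the path at B3LYP-D3(BJ)/def2-SVP in the gas phase that comes to -66.2 kcal/mol. B3LYP-D3(BJ)/def2-SVP puts this step's reaction energy too high: on the same geometries ωB97M-V/def2-TZVP gives -77.0 kcal/mol.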